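The structures come first: `C=CC[N+:2](=[CH2:3])[O-:1].C[C:4]#[C:5]Br>>C=CC[N:2]1[CH2:3][C:5](Br)=[C:4](C)[O:1]1`.

The step drawn here, read from left to right, is a 1,3-dipolar cycloaddition of a nitrone to an alkyne.

What sits on the reacting atoms of the nitrone? O1 carries a formal negative charge and has N2 as its one neighbour. N2 carries a formal positive charge and bears the allyl group, whose terminal carbon-carbon double bond lies outside the labelled atoms. C3 is a methylene end, doubly bonded to N2, with two hydrogens and no other group.

What sits on the reacting atoms of the alkyne? C4 and C5 are joined by a triple bond. C4 carries a methyl group and C5 carries a bromine atom. The two ends of the triple bond therefore differ, and the two ends of the nitrone's three-atom unit, O1 and C3, differ as well.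

Which end bonds to which? The labels settle it. The methylene carbon C3 bonds to the bromine-bearing C5, so C3-C5 forms. The oxygen O1 bonds to the methyl-bearing C4, so O1-C4 forms. Two bonds form in this step.

What becomes of the multiple bonds? C3-N2 drops to a single bond. C5-C4 drops from a triple to a double bond. No bond between the labelled atoms breaks.

What is new in the product? It has a five-membered ring, in which oxygen and nitrogen are neighbours. The ring double bond carries the bromine atom at C5 and the methyl group at C4, C3 is now a ring methylene, and N2 and O1 bear no formal charge.

In this class two molecules meet at the saddle point; level, geometries and harmonic frequencies: B3LYP-D3(BJ)/def2-SVP; ideal gases, 298.15 K, 1 atm each; barriers count from the separated molecules. The Gibbs free energy of activation is the electronic barrier plus the changes in zero-point energy and thermal enthalpy, plus the entropy term, which is minus the temperature times the change in entropy. In electronic energy 7.0 kcal/mol, in free energy 19.4 kcal/mol: this reaction's correction comes to +12.4 kcal/mol. Two molecules become one unit at the saddle point, so free motion turns into vibration: the entropy term alone comes to +11.7 kcal/mol. 201 reactions of the class are counted: their median correction is +13.1 kcal/mol, and four of five run from +12.0 kcal/mol to +14.2 kcal/mol; here it lies inside that range. Adding 13.1 kcal/mol to the electronic barrier of each of these reactions gave the one in free energy to within 1.1 kcal/mol in at least four cases in five: the margin to keep. Here: 20.1 kcal/mol by the sum, 19.4 kcal/mol by the calculation: 0.7 kcal/mol apart, inside the margin.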